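`C=C=[CH:3][CH:4](N)[C-:5]=[NH2+:9]`

Two bonds to the allenyl carbon C3 trade places in this step: C5-C3 forms and C4-C3 breaks. The whole change is `C=C=[CH:3][CH:4](N)[C-:5]=[NH2+:9]>>C=C=[CH:3]/[C:5]([NH2:9])=[CH:4]/N`. In the reactant `C=C=[CH:3][CH:4](N)[C-:5]=[NH2+:9]`, C3 is the inner end of the allene unit and is bonded to C4, a carbon that also carries an amino group and a hydrogen. Next to C4 stands C5, drawn with a negative formal charge and doubly bonded to N9, which is drawn with a positive formal charge and two hydrogens. The allenyl group moves from C4 to the neighbouring C5. In the product `C=C=[CH:3]/[C:5]([NH2:9])=[CH:4]/N`, C5 holds both C3 and N9. C5-N9 drops to a single bond, N9 becoming a plain amino group, and C5-C4 rises to a double bond. Both formal charges are gone from the drawing, and the atom count on each carbon shows that no hydrogen moves. At the saddle point the reacting atoms C3, C4 and C5 form a ring of three atoms.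

The saddle point and the minima on both sides were optimised at B3LYP-D3(BJ)/def2-SVP in the gas phase; every other level enters as a single point on these structures. Three questions are open. How high is the climb for the shift of the allenyl group at the geometry's own level? What do the other three levels give for it? By how much does each of them move the number?

One convention comes ahead of the energies: unless something else is named, an energy here is an electronic energy at B3LYP-D3(BJ)/def2-SVP in the gas phase, and a barrier is counted from the minimum at the reactant end of the path. For the migration the calculation gives a barrier of 24.4 kcal/mol in electronic energy above the minimum at the reactant end of the path at B3LYP-D3(BJ)/def2-SVP in the gas phase. With the dispersion term left off, the calculation gives a barrier of 24.5 kcal/mol in electronic energy above the minimum at the reactant end of the path at B3LYP/def2-SVP//B3LYP-D3(BJ)/def2-SVP in the gas phase. Next in line, the calculation gives a barrier of 25.9 kcal/mol in electronic energy above the minimum at the reactant end of the path at M06-2X/def2-TZVP//B3LYP-D3(BJ)/def2-SVP in the gas phase. At the fourth level the result is a barrier of 29.2 kcal/mol in electronic energy above the minimum at the reactant end of the path at ωB97M-V/def2-TZVP//B3LYP-D3(BJ)/def2-SVP in the gas phase.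

The energy between the two minima is the second quantity to follow through the same four levels. The calculation gives a reaction energy of -35.9 kcal/mol in electronic energy between the minima at the two ends of the path at B3LYP-D3(BJ)/def2-SVP in the gas phase. Then comes a reaction energy of -36.3 kcal/mol in electronic energy between the minima at the two ends of the path at B3LYP/def2-SVP//B3LYP-D3(BJ)/def2-SVP in the gas phase. The third value from the calculation is a reaction energy of -33.7 kcal/mol in electronic energy between the minima at the two ends of the path at M06-2X/def2-TZVP//B3LYP-D3(BJ)/def2-SVP in the gas phase. The fourth is a reaction energy of -31.1 kcal/mol in electronic energy between the minima at the two ends of the path at ωB97M-V/def2-TZVP//B3LYP-D3(BJ)/def2-SVP in the gas phase.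

There remain the shifts of the barrier against the geometry's own level, in the same order of levels. According to the calculation, going from B3LYP-D3(BJ)/def2-SVP to B3LYP/def2-SVP//B3LYP-D3(BJ)/def2-SVP, in electronic energy in the gas phase, moves the barrier, counted from the minimum at the reactant end of the path, by 0.1 kcal/mol, which counts as about the same. For the next level, the calculation finds that going from B3LYP-D3(BJ)/def2-SVP to M06-2X/def2-TZVP//B3LYP-D3(BJ)/def2-SVP, in electronic energy in the gas phase, raises the barrier, counted from the minimum at the reactant end of the path, by 1.4 kcal/mol. For the fourth level, the calculation finds that going from B3LYP-D3(BJ)/def2-SVP to ωB97M-V/def2-TZVP//B3LYP-D3(BJ)/def2-SVP, in electronic energy in the gas phase, raises the barrier, counted from the minimum at the reactant end of the path, by 4.8 kcal/mol.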